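In `COC(=O)O[C:7]1=[CH:9][C@@H:1](c2ccccc2)[S:2](=O)(=O)[CH2:4]1>>COC(=O)O[C:7](/[CH:9]=[CH:1]\c1ccccc1)=[CH2:4].O=[S:2]=O` two bonds have to break, C1-S2 and C4-S2, and none has to be made between atoms that are not already joined. What has to be made is double-bond character: C1-C9 rises to a double bond, C7-C4 rises to a double bond, and C9-C7 drops to a single bond.

The reactant is a five-membered ring, read round from the sulfur as S2, C1, C9, C7, C4 and back to S2. S2 is a sulfone sulfur with two oxygens, bonded in the ring to C1 and C4. C1 is a stereocentre carrying the phenyl group and one hydrogen. C4 is a methylene carbon between S2 and C7. C9 bears one hydrogen and is joined to C7 by the drawn double bond, and C7 carries the oxygen of the methyl carbonate group.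

Now read forward from these connections. When S2 leaves with its two oxygens, C1 and C4 each give up their bond to sulfur, and the four carbons remain as a chain joined in the order C1, C9, C7, C4. The drawn double bond stands in the middle of that chain, between C9 and C7. The two double bonds of the product stand at its ends, one between C1 and C9 and one between C7 and C4.

The product side holds two species. One is the diene, with C4 as a terminal methylene carbon, C7 still carrying the carbonate oxygen and C1 still carrying the phenyl group; it is drawn with C7 and the phenyl group cis across the double bond between C9 and C1. The other is sulfur dioxide, S2 with its two oxygens and no bond to carbon. No bond inside the phenyl or the carbonate group changes.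

How high is the barrier to this extrusion of S2?

Energies are electronic, at B3LYP-D3(BJ)/def2-SVP; the barrier is counted from the minimum at the reactant end of the path; each number in a solvent rests on single points at the gas-phase geometries and is set against the gas phase; 0.5 kcal/mol or less counts as about the same.

For the step as drawn the calculation finds a barrier of 18.8 kcal/mol in the gas phase.

In the conductor-like model acetonitrile raises the barrier by 0.8 kcal/mol and toluene raises it by 0.5 kcal/mol: the second counts as about the same as in the gas phase.

In SMD acetonitrile raises the barrier by 0.7 kcal/mol and toluene raises it by 0.1 kcal/mol: the second counts as about the same as in the gas phase.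

Which of the two continuum models is used, the conductor-like one or SMD, moves the barrier by no more than 0.5 kcal/mol for either solvent.

By charge is meant the IAO charge.

The labelled atoms are C1, S2, C4, C7 and C9 as drawn, and the bonds that change at them are C1-S2 and C4-S2, which break, and C1-C9, C7-C4 and C9-C7, whose orders change.

Signs aside, the labelled atoms bear 0.61 e less charge at the transition state than at the reactant end of the path.

Of every 100 steps computed alike whose labelled atoms bear over 0.10 e less charge, signs aside, at the transition state, acetonitrile in the conductor-like model lowers the barrier in 31, leaves it about the same in 36 and raises it in 33: this step is one of the 33 with the higher barrier; in SMD acetonitrile raises this step's barrier. On the same geometries the more reliable ωB97M-V/def2-TZVP gives this step a gas-phase barrier of 34.0 kcal/mol.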